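Here is the step: `C[N-:9][N+:6]#[C:8]C(F)(F)F.CN(C)[CH:3]=[CH2:2]>>CN(C)[C@H:3]1[C:8](C(F)(F)F)=[N:6][N:9](C)[CH2:2]1`. Which bonds have to be made and broken, and between which atoms?

The step drawn here, read from left to right, is a 1,3-dipolar cycloaddition of a nitrile imine to an alkene.

Two new bonds have to be made: C8-C3 and N9-C2. No pair of atoms comes apart altogether. C3-C2 drops to a single bond, and C8-N6, drawn triple on the left, stands double on the right.

Two molecules stand on the left. The nitrile imine `C[N-:9][N+:6]#[C:8]C(F)(F)F` has N9, N6 and C8 in a row: N9 carries a methyl group and the formal negative charge, N6 carries the formal positive charge and no substituent, and C8 carries a trifluoromethyl group. The alkene `[CH2:2]=[CH:3]N(C)C` has a dimethylamino group and one hydrogen on C3, and C2 is a methylene end with two hydrogens.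

One molecule stands on the right: `C[N:9]1[CH2:2][C@@H:3](N(C)C)[C:8](C(F)(F)F)=[N:6]1`, a ring of five atoms that bears no formal charge. C3 in this ring is drawn as a stereocentre with one configuration.

Reaction energies are differences between the separate, relaxed molecules of the two sides; the comparison is of electronic energies in the gas phase; both levels are run on one set of geometries, from B3LYP-D3(BJ)/def2-SVP. This step's reaction energy is -65.0 kcal/mol at M06-2X/def2-TZVP and -68.4 kcal/mol at ωB97M-V/def2-TZVP; the shift is -3.4 kcal/mol. Within the class, over 323 counted steps, the median shift is -3.4 kcal/mol and eight of ten fall between -4.1 kcal/mol and -2.9 kcal/mol; among those counted, this step lies inside that span. As to a further step of the class, the reaction energy at ωB97M-V/def2-TZVP is estimated as the one at M06-2X/def2-TZVP less 3.4 kcal/mol, with a margin of 0.7 kcal/mol, as far as that span reaches from the median; the margin is on the shift between the two levels alone, not on how accurate either level is. Worked on this step, -65.0 kcal/mol less 3.4 kcal/mol makes -68.4 kcal/mol: the value at ωB97M-V/def2-TZVP, to the tenth.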